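Which groups sit on the reacting atoms of `CC(C)[C:2](C)=[C:5]=O.CC[CH:6]=[O:7]>>CC[C@@H:6]1[C@:2](C)(C(C)C)[C:5](=O)[O:7]1`? The ketene `C[C:2](=[C:5]=O)C(C)C` bears a methyl group and an isopropyl group on C2, and C2 carries no hydrogen. Its neighbour C5 carries no carbon group at all: it is bonded to C2 by one double bond and to its own oxygen by another. The aldehyde `CC[CH:6]=[O:7]` bears an ethyl group and one hydrogen on C6, and O7 is bonded to C6 alone. As drawn, from left to right, this step is a [2+2] cycloaddition of a ketene with a carbonyl compound to a beta-lactone.

Which atoms meet? Two new bonds join the two molecules, and each molecule brings two neighbouring atoms. C2 of the ketene meets C6 of the aldehyde, and C2-C6 forms. C5 of the ketene meets O7 of the aldehyde, and C5-O7 forms.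

What becomes of the double bonds between those atoms? C2-C5 drops to a single bond. C6-O7 drops to a single bond. The atoms of each pair stay bonded to one another. The oxygen on C5 stays doubly bonded to C5 in the product, outside the new ring.

What does the product look like? It is `CC[C@H:6]1[O:7][C:5](=O)[C@@:2]1(C)C(C)C`. It holds a four-membered ring of three carbons and one oxygen. Going round that ring, the atoms run C2, C5, O7, C6 and back to C2.

What sits on each ring atom now? C2 has four carbon neighbours: the methyl group, the branching carbon of the isopropyl group, C5 and C6. That branching carbon carries two methyl groups and one hydrogen. C6 keeps its ethyl group and its hydrogen, and it is bonded to O7 and C2 in the ring. The methylene of the ethyl group stands next to C6. C5 is the carbonyl carbon of the lactone, bonded to C2 and O7. O7 links C5 and C6. The isopropyl group and the ethyl group stand on neighbouring ring atoms, and C2 and C6 are both stereocentres in the drawn product.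

A bond's progress is the share made of its change in Wiberg bond order from end to end of the path; the energies, electronic, in the gas phase, at B3LYP-D3(BJ)/def2-SVP, count from the complex of the two partners. 28.4 kcal/mol up to the saddle point, -26.4 kcal/mol from end to end of the path. At the saddle point C2-C6 measures 2.51 Å (bond order 0.27) and C5-O7 measures 1.72 Å (bond order 0.49).

On the mean the two forming bonds have come 37% of their way at the saddle point; the 342 steps of its class computed alike show a median of 34%, eight of ten between 29% and 41%: this step lies inside that span. Of these steps the half with a reaction energy of -30.7 kcal/mol or under has its saddle points at a median of 32%, the other half at 36%: 4 points apart, the more downhill half the less far along, but step by step the tie is weak (a correlation of +0.33 between reaction energy and progress; under +0.50): in this class the two halves do not part clearly; this step is of the less downhill half. From class to class: of the 87 classes computed alike, the third whose median reaction energies are the most downhill (-107.9 kcal/mol to -31.5 kcal/mol) has its classes' saddle points at a median of 27%, the middle third 39%, the third at the uphill end (-9.5 kcal/mol to +39.7 kcal/mol) 51%; this step's class, at -30.7 kcal/mol, is of the middle third; for related steps textbooks know this direction, the more downhill the earlier the saddle point, as the Hammond postulate. A next step of this step's class has 7 points to allow for around the class's median: eight of ten or more of its steps keep within that.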